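`COc1cccc[c:3]1[C:5](=O)[N:2]=[N+:9]=[N-:7]>>COc1cccc[c:3]1[N:2]=[C:5]=O.[N:9]#[N:7]`

`O=[C:5]([N:2]=[N+:9]=[N-:7])[c:3]1cccc(F)c1>>[N:7]#[N:9].O=[C:5]=[N:2][c:3]1cccc(F)c1`

The two reactions drawn here belong to one class: read from left to right, each is a Curtius rearrangement.

In both the 2-methoxyphenyl member and the 3-fluorophenyl member, the reacting core is the same: an acyl azide on a benzene ring. C5 is the carbonyl carbon. It holds its oxygen, it is bonded to the ring through C3, and it carries the azide chain, which runs from N2 through N9 to N7, with N2 as the nitrogen bonded to C5. In both reactions the ring ends up on nitrogen: C3-C5 breaks and C3-N2 forms. N2-N9 breaks too, which frees N9 and N7 as one molecule. C5-N2 rises to a double bond, and N9-N7 rises to a triple bond. The one thing changed is the aryl ring on C5. In the 2-methoxyphenyl member a methoxy group stands on the ring carbon next to C3, an atom where one bond forms and another breaks. In the 3-fluorophenyl member a fluorine stands on a ring carbon with one ring carbon between it and C3. Neither group sits on a reacting atom itself. Each reaction gives two products: dinitrogen and an aryl isocyanate, which keeps its methoxy group in the 2-methoxyphenyl member and its fluorine in the 3-fluorophenyl member.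

The two barriers have the same kind of zero: the reactant at its lowest located minimum; gaps of 1.0 kcal/mol or less are left uncalled; the barriers are given at B3LYP-D3(BJ)/def2-SVP, in the gas phase, all of them; both kinds of energy rest on the geometries computed at B3LYP-D3(BJ)/def2-SVP, and the harmonic frequencies are computed there too; a free energy here means 298.15 K and an ideal gas at 1 atm for every molecule.

In electronic energy one finds a barrier of 36.2 kcal/mol for the 2-methoxyphenyl member and of 41.1 kcal/mol for the 3-fluorophenyl member: the two lie 4.9 kcal/mol apart, and the 2-methoxyphenyl member has the lower barrier.

In free energy the barrier is 32.6 kcal/mol for the 2-methoxyphenyl member and 36.2 kcal/mol for the 3-fluorophenyl member; the gap is 3.6 kcal/mol, and the lower barrier is the 2-methoxyphenyl member's.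

The change from electronic energy to free energy moves the 2-methoxyphenyl member's barrier by -3.6 kcal/mol and the 3-fluorophenyl member's by -4.9 kcal/mol; taken as the 3-fluorophenyl member's barrier less the 2-methoxyphenyl member's, the gap is +4.9 kcal/mol in electronic energy and +3.6 kcal/mol in free energy, a move of 1.3 kcal/mol.

Across 297 counted pairs of 203 reactions in this class, a gap moves by 0.4 kcal/mol in the median where a barrier moves by 3.7 kcal/mol (sizes alone), and by 0.6 kcal/mol or less in eight pairs of ten; the order that is called in electronic energy, in 146 pairs, stands in free energy in 126, is turned round in none and is too close to call in 20; this pair is among those counted.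

Where a further pair of the class comes in, the gap in electronic energy carries over to free energy as it is, within 0.6 kcal/mol in eight cases of ten; the barriers themselves move at least twice as far: 3.7 kcal/mol in the median against 0.4 kcal/mol; none of these numbers says how accurate the harmonic treatment is.

Worked on this pair: a move of 1.3 kcal/mol, beyond the allowance of 0.6 kcal/mol; the pair's order holds: the 2-methoxyphenyl member has the lower barrier in electronic energy and in free energy.

How often such an estimate holds was counted on some computed cases of the class; for further cases it may hold less often.

With the geometries unchanged, a better level, ωB97M-V/def2-TZVP, gives electronic barriers of 27.3 kcal/mol for the 2-methoxyphenyl member and 31.9 kcal/mol for the 3-fluorophenyl member.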